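`Fc1ccc([C:8]#[N+:2][O-:1])cc1.C[C:5]#[C:3]Br`

The ring of atoms in which the bonds change holds five atoms at the saddle point, O1, N2, C8, C5 and C3, and they come from two molecules: `Fc1ccc([C:8]#[N+:2][O-:1])cc1.C[C:5]#[C:3]Br>>C[c:5]1[c:8](-c2ccc(F)cc2)[n:2][o:1][c:3]1Br`.

As drawn, from left to right, this step is a 1,3-dipolar cycloaddition of a nitrile oxide to an alkyne.

What does each molecule bring to that ring? The nitrile oxide `[O-:1][N+:2]#[C:8]c1ccc(F)cc1` brings a chain of three atoms. O1 bears a formal negative charge and is bonded to N2, which bears a formal positive charge, and N2 is joined to C8 by a triple bond. The alkyne `C[C:5]#[C:3]Br` brings two atoms, C5 and C3, joined by a triple bond.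

What sits on these atoms beyond the ring? C8 carries a benzene ring with a fluorine atom at the para position. C5 carries a methyl group and C3 carries a bromine atom. O1 and N2 carry no substituent.

Which bonds are new? Two bonds form, one at each end of the chain. C8-C5 forms between the carbon end of the nitrile oxide and the methyl-bearing carbon of the alkyne. O1-C3 forms between the oxygen end and the bromine-bearing carbon. No bond breaks as drawn.

What becomes of the two triple bonds? In a drawing of the product with localised bonds, C8-N2 drops to a double bond and C5-C3 drops to a double bond.

What is new in the product? The molecule `C[c:5]1[c:8](-c2ccc(F)cc2)[n:2][o:1][c:3]1Br` is a neutral five-membered ring with oxygen and nitrogen as neighbours, and O1 and N2 carry no formal charge in it. The fluorophenyl group on C8, the methyl group on C5 and the bromine atom on C3 stand on three adjacent ring carbons, with C3 bonded to O1.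

B3LYP-D3(BJ)/def2-SVP, gas phase, for energies, geometries and harmonic frequencies alike; in this class two molecules meet at the saddle point, and both barriers count from the separated molecules. The energy that vibrations keep at absolute zero, the zero-point energy, differs between starting point and saddle point: that difference is added. The barrier goes from 14.2 kcal/mol in electronic energy to 14.8 kcal/mol with zero-point energy: by +0.6 kcal/mol. In the 118 reactions counted for this class the median correction is +0.6 kcal/mol, four in five from +0.3 kcal/mol to +1.0 kcal/mol. Among these reactions a correction of +0.6 kcal/mol brought the electronic barrier to the one with zero-point energy, within a margin of 0.4 kcal/mol, in at least four cases in five. 14.2 kcal/mol plus 0.6 kcal/mol makes 14.8 kcal/mol; computed: 14.8 kcal/mol; the gap, 0.0 kcal/mol, lies inside the margin.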